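We draw the two molecules side by side: `[O-:7][N+:4]#[C:1]C(F)(F)F` and `[CH2:3]=[C:5](Br)C(=O)OC`. On the left, C1 carries the trifluoromethyl group and is bound to N4, N4 is bound to O7, and O7 carries no substituent at all. On the right, the alkene has two quite different ends. C5 carries the bromine and the ester group, while C3 is a bare methylene end.

That gives us a fork, with two ways of joining the ends. One way, C1-C5 forms and O7-C3 forms; we call this the substituted carbon at carbon path, and it leads to `COC(=O)[C@@:5]1(Br)[CH2:3][O:7][N:4]=[C:1]1C(F)(F)F`. The other way, C1-C3 forms and O7-C5 forms; this is the substituted carbon at oxygen path, and it leads to `COC(=O)[C@@:5]1(Br)[CH2:3][C:1](C(F)(F)F)=[N:4][O:7]1`. Each product holds a ring of five atoms: C1, N4, O7, C3 and C5. On either path the C5-C3 double bond drops to a single bond and the C1-N4 triple bond drops to a double bond. C5 ends up bound to C1 in one product and to O7 in the other.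

What should we look for here? The forecaster reasoned that the trifluoromethyl group on C1 would get in the way of the bromine and the ester group as C1 approached C5. It reasoned that unsubstituted O7 would tolerate a substituted partner best. The forecaster argued that the trifluoromethyl group would make an empty orbital concentrated on C1 matter. The forecaster expected that this orbital would interact with a filled orbital of the alkene concentrated on C3. The forecaster thought that both lines of argument would point the same way. The forecaster expected that the substituted carbon at oxygen path would have the lower barrier, and it guessed the size of the gap between the two.

What follows is electronic energy at ωB97M-V/def2-TZVP on geometries from B3LYP-D3(BJ)/def2-SVP in the gas phase wherever nothing else is named, with each barrier counted from the separated molecules. On the ordering of the two barriers, the blind forecast that the substituted carbon at oxygen path would have the lower barrier holds: the barrier in electronic energy above the separated molecules at ωB97M-V/def2-TZVP//B3LYP-D3(BJ)/def2-SVP in the gas phase on the substituted carbon at carbon path, 12.5 kcal/mol, is higher than that on the substituted carbon at oxygen path, 9.8 kcal/mol. The blind forecast of 3.5 kcal/mol for the gap by which the substituted carbon at oxygen path would lie below the other, both barriers taken in electronic energy above the separated molecules at ωB97M-V/def2-TZVP//B3LYP-D3(BJ)/def2-SVP in the gas phase, came out 0.8 kcal/mol too large, which counts as a hit.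

We write the result in the middle of the board: the substituted carbon at oxygen path is favoured over the substituted carbon at carbon path, of the paths computed, and the barrier in electronic energy above the separated molecules at ωB97M-V/def2-TZVP//B3LYP-D3(BJ)/def2-SVP in the gas phase of the substituted carbon at oxygen path lies 2.7 kcal/mol below that of the substituted carbon at carbon path.

What do the two saddle points look like, bond by bond? We note one convention beside them: bond orders are Wiberg bond orders in the IAO basis and charges are IAO charges, at B3LYP-D3(BJ)/def2-SVP. Take the path that closes C1-C5 and O7-C3. The optimised structure has C1-C5 at 2.24 Å and O7-C3 at 2.20 Å at the transition state of the substituted carbon at carbon path, and O7-C3 and C1-C5 are about equally far along at the transition state of the substituted carbon at carbon path. On the two alkene carbons we find C3 with a charge of -0.21 e at the transition state of the substituted carbon at carbon path and C5 with a charge of -0.13 e.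

Now the rival saddle point, where C1 meets C3 and O7 meets C5. This structure shows C1-C3 at 2.12 Å and O7-C5 at 2.61 Å at the transition state of the substituted carbon at oxygen path, and at the transition state of the substituted carbon at oxygen path, C1-C3 is further along than O7-C5. The same two alkene carbons carry C3 with a charge of -0.27 e at the transition state of the substituted carbon at oxygen path and C5 with a charge of -0.10 e.

We set the two structures next to each other and ask where each stands on its path: the transition state is early in both paths. The two paths are about the same in the charge on C1 and the charge on O7, all at the transition state.

At the end of each path stand the products, and the reaction energy in electronic energy between the separate, relaxed molecules of the two sides at ωB97M-V/def2-TZVP//B3LYP-D3(BJ)/def2-SVP in the gas phase on the substituted carbon at oxygen path, -55.3 kcal/mol, is lower than that on the substituted carbon at carbon path, -51.1 kcal/mol. A second pair of barriers goes on the board beside the earlier pair: the barrier in electronic energy above the separated molecules at B3LYP-D3(BJ)/def2-SVP in the gas phase on the substituted carbon at oxygen path, 4.2 kcal/mol, is lower than that on the substituted carbon at carbon path, 7.6 kcal/mol.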